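What stands on each side of the step `C[C:6]1=[CH:7][CH:10]=[C:8](c2ccc(Br)cc2)[CH2:5][S:9](=O)(=O)[CH2:3]1>>C[C:6](/[CH:7]=[CH:10]\[C:8](c1ccc(Br)cc1)=[CH2:5])=[CH2:3].O=[S:9]=O`, which bonds between the labelled atoms are lost, and which carbon-carbon bonds change their drawn order?

S9 carries two doubly bonded oxygens, and its two carbon neighbours, C3 and C5, are methylene carbons. C3 is bonded to C6, which carries a methyl group; C5 is bonded to C8, which carries a phenyl ring with a bromine para to the point of attachment. As drawn, from left to right, this step is a cheletropic loss of sulfur dioxide from a 2,7-dihydrothiepine 1,1-dioxide to a hexa-1,3,5-triene whose middle double bond is cis along the chain.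

The left side is one molecule, `C[C:6]1=[CH:7][CH:10]=[C:8](c2ccc(Br)cc2)[CH2:5][S:9](=O)(=O)[CH2:3]1`, a seven-membered ring of six carbons and one sulfur. Inside that ring, C6-C7 and C8-C10 are double bonds, and the single bond C7-C10 joins them; C7 and C10 each carry one hydrogen. The right side holds two molecules: the open-chain triene `[CH2:3]=[C:6](C)/[CH:7]=[CH:10]\[C:8](=[CH2:5])c1ccc(Br)cc1` and sulfur dioxide `O=[S:9]=O`. The six carbons of the triene's chain run C3, C6, C7, C10, C8, C5, with a methylene end at C3 and another at C5. In sulfur dioxide, S9 is bonded to its two oxygens alone. Two bonds break: C5-S9 and C3-S9. Between atoms that stand apart on the left, no bond forms on the right. C3-C6 rises to a double bond, C5-C8 rises to a double bond, and C7-C10 rises to a double bond. C6-C7 drops to a single bond, and C8-C10 drops to a single bond.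

Each reaction energy is taken between the separate, relaxed molecules of the two sides; the geometries come from B3LYP-D3(BJ)/def2-SVP and stay the same at both levels; electronic energies in the gas phase are used throughout. From B3LYP-D3(BJ)/def2-SVP to ωB97M-V/def2-TZVP this step's reaction energy goes from 22.3 kcal/mol to 27.3 kcal/mol, a shift of +5.0 kcal/mol. Within the class, over 137 counted steps, the median shift is +7.2 kcal/mol, with eight of ten between +5.3 kcal/mol and +8.6 kcal/mol; among those counted, this step lies under that span. With a further step of this class in hand, add 7.2 kcal/mol to the value at B3LYP-D3(BJ)/def2-SVP, and the result estimates its reaction energy at ωB97M-V/def2-TZVP, with a margin of 1.9 kcal/mol (how far the span above reaches from its median); it is the shift's spread that the margin measures: how near either level comes to the true value is another matter. Applied to this step, the rule turns 22.3 kcal/mol into 29.5 kcal/mol (plus 7.2 kcal/mol), against 27.3 kcal/mol at ωB97M-V/def2-TZVP; the difference, 2.2 kcal/mol, is outside the margin.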